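The reactant `N#[C:7][c:1]1[n:9]cc[nH:2]1` is a five-membered ring. Ring carbon C1 carries the cyano group through C7 and sits between two ring nitrogens: N9, which has no hydrogen, and N2, which bears one. The other two ring atoms are carbons joined by a double bond.

The product `N#[C:7][NH:2]C=C[N+:9]#[C-:1]` is an open chain. C7-N2 forms, so the cyano group ends up on the nitrogen that keeps its hydrogen. C7-C1 breaks and C1-N2 breaks, so C1 remains attached to N9 alone, drawn with a triple bond, a negative formal charge on C1 and a positive one on N9. The three reacting atoms C1, N2 and C7 make a three-membered ring at the transition state.

What would one expect from these drawings? The forecaster reasoned that the cyclic stabilization of the reactant would be lost on opening and that the cyano group should be a poor migrating group. On both counts it expected a very costly step.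

On the sequence, the forecaster reasoned that ring opening would create the electron-deficient carbon that drives the migration. It therefore expected the ring bond to stretch first and the cyano group to slide across afterwards. From this the forecaster concluded that the transition state would be late, and that the path would run in two stages over a single saddle point.

Two conventions are needed to follow the path. For the energies, the level is B3LYP-D3(BJ)/def2-SVP in the gas phase and the energies are given in electronic energy, unless something else is named; a barrier is counted from the minimum at the reactant end of the path. For the bonds, by bond order is meant the Wiberg bond order in the IAO basis.

Where do the three bonds stand at the start of the stretch? The thing to look at is the ring bond from C1 to N2 beside the attachment of the cyano group, and the calculation gives that at 3% of the stretch of the path in which the bonds change the electronic energy at B3LYP-D3(BJ)/def2-SVP in the gas phase is 41.3 kcal/mol above the minimum at the reactant end of the path, with C7-N2 at 2.27 Å (bond order 0.02), C7-C1 at 1.42 Å (1.11), C1-N2 at 1.61 Å (0.96).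

Which bond moves when? On the sequence: the blind forecast that C1-N2 would change before C7-C1 along the path holds: along the path C7-C1 lags behind C1-N2. For the new bond to nitrogen, the calculation finds that along the path C7-N2 lags behind C1-N2.

Do these changes fall into separate phases? On the shape of the path: the blind forecast that the path would run in two stages does not hold: along the path the bonds change in one stage.

Where does the saddle point lie? According to the calculation, the transition state comes at 58% of the stretch of the path in which the bonds change. On its position: the blind forecast that the transition state would be late does not hold: judged by how far the bond changes have come, the transition state is central.

How high is the top? The calculation gives a barrier of 95.4 kcal/mol in electronic energy above the minimum at the reactant end of the path at B3LYP-D3(BJ)/def2-SVP in the gas phase. A single-point energy on the same geometry gives a barrier of 101.3 kcal/mol in electronic energy above the minimum at the reactant end of the path at ωB97M-V/def2-TZVP//B3LYP-D3(BJ)/def2-SVP in the gas phase. On the height: the blind forecast of 70.0 kcal/mol for the barrier in electronic energy above the minimum at the reactant end of the path at B3LYP-D3(BJ)/def2-SVP in the gas phase came out 25.4 kcal/mol too low.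

What is left to inspect is the product end. The things to look at there are the distance of the cyano carbon from each of its two partners and the gap where the ring was. For this end of the stretch the calculation gives that at 100% of the stretch of the path in which the bonds change the electronic energy at B3LYP-D3(BJ)/def2-SVP in the gas phase is 68.5 kcal/mol above the minimum at the reactant end of the path, with C7-N2 at 1.36 Å (bond order 1.12), C7-C1 at 2.28 Å (0.11), C1-N2 at 2.68 Å (0.04).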